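Let us put the two molecules on the board and read them as drawn. The azide is `FC(F)(F)c1ccc([N:3]=[N+:2]=[N-:9])cc1`: N3 carries the aryl ring, which has a trifluoromethyl group at the position opposite the nitrogen, N2 is the central nitrogen with the formal positive charge, and N9 is the terminal nitrogen with the formal negative charge. The alkene is `C/[CH:6]=[CH:4]/C`: C6 and C4 are joined by a double bond, each bears one methyl group and one hydrogen, and the two methyl groups lie on opposite sides of that double bond.

The product is `C[C@H:6]1[N:3](c2ccc(C(F)(F)F)cc2)[N:2]=[N:9][C@@H:4]1C`. Two bonds form: N3-C6 is a new bond, and N9-C4 is a new bond. C6-C4 drops to a single bond, and so does N3-N2. The reacting atoms N3, N2, N9, C4 and C6 make a ring of five atoms at the transition state, and all of this happens in the same step.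

That leaves us with questions which the drawing cannot answer. How high is the saddle point? And from where do we count, given that two molecules have to meet before anything happens?

We need a convention before any energy goes on the board: what follows is electronic energy at ωB97M-V/def2-TZVP on geometries from B3LYP-D3(BJ)/def2-SVP in the gas phase wherever nothing else is named, with each barrier counted from the separated molecules. With that fixed, the computed saddle point stands for a barrier of 19.3 kcal/mol in electronic energy above the separated molecules at ωB97M-V/def2-TZVP//B3LYP-D3(BJ)/def2-SVP in the gas phase.

Now we move the starting point. The two partners can settle into a complex before they react, and the same saddle point then gives a barrier of 23.9 kcal/mol in electronic energy above the complex of the two partners at ωB97M-V/def2-TZVP//B3LYP-D3(BJ)/def2-SVP in the gas phase. How far apart do the two zeros lie at the level of the geometry itself? There, counted from the complex of the two partners the barrier in electronic energy at B3LYP-D3(BJ)/def2-SVP in the gas phase is 6.8 kcal/mol higher than counted from the separated molecules. One caution: in a basis of this size each partner borrows the other's basis functions once the two are close, which lowers the complex and the transition state by a few kcal/mol against the separated molecules (basis-set superposition).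

Next we keep the starting point and change the level. What does each one make of the same geometries? Side by side, with the saddle point and the minima on both sides kept as optimised at B3LYP-D3(BJ)/def2-SVP, the barrier in electronic energy above the separated molecules in the gas phase comes to 12.8 kcal/mol at B3LYP-D3(BJ)/def2-SVP, 21.9 kcal/mol at M06-2X/def2-TZVP, 15.9 kcal/mol at PBE0-D3(BJ)/def2-TZVP, 17.2 kcal/mol at ωB97X-D/def2-SVP and 19.3 kcal/mol at ωB97M-V/def2-TZVP. Each can also be read as a shift against the geometry's own level. For one functional, going from B3LYP-D3(BJ)/def2-SVP to PBE0-D3(BJ)/def2-TZVP//B3LYP-D3(BJ)/def2-SVP, in electronic energy in the gas phase, raises the barrier, counted from the separated molecules, by 3.1 kcal/mol. For the next, going from B3LYP-D3(BJ)/def2-SVP to ωB97X-D/def2-SVP//B3LYP-D3(BJ)/def2-SVP, in electronic energy in the gas phase, raises the barrier, counted from the separated molecules, by 4.4 kcal/mol. And for the third, going from B3LYP-D3(BJ)/def2-SVP to M06-2X/def2-TZVP//B3LYP-D3(BJ)/def2-SVP, in electronic energy in the gas phase, raises the barrier, counted from the separated molecules, by 9.1 kcal/mol.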